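Let me start from what is drawn: `COC(OC)/[CH:3]=[S+:2]/[O-:1].FC(F)(F)[C:6]#[C:4]C(F)(F)F>>COC(OC)[C@@H:3]1[S:2][O:1][C:4](C(F)(F)F)=[C:6]1C(F)(F)F`. I look at the left molecule, at C3. C3 carries one hydrogen and a carbon with two methoxy groups, and it is double-bonded to S2. S2 carries the formal plus charge, and O1 on it carries the formal minus charge. Now the right molecule. C4 and C6 are the two ends of a triple bond, and each bears a trifluoromethyl group.

As drawn, from left to right, this step is a 1,3-dipolar cycloaddition of a sulfine (a thiocarbonyl oxide) to an alkyne.

I count what changes. C3-C6 forms. O1-C4 forms. That makes two new bonds. C3-S2 drops to a single bond. The triple bond between C6 and C4 is drawn as a double bond on the right. The ring in the product has five atoms: C3, S2, O1, C4 and C6.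

So I have my questions. How high is the saddle point between these molecules and that ring? Which number do I mean when I say the barrier? What becomes of that number when the level changes and the geometries stay put? And what happens when a continuum surrounds the structures?

I fix my convention now. Barriers are counted from the separated molecules; unless something else is named they are given in electronic energy, in the gas phase, at ωB97M-V/def2-TZVP//B3LYP-D3(BJ)/def2-SVP.

With that settled, the calculation gives a barrier in electronic energy above the separated molecules at ωB97M-V/def2-TZVP//B3LYP-D3(BJ)/def2-SVP in the gas phase that comes to 14.2 kcal/mol.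

Now I hold the structures still and change only the level. With the saddle point and the minima on both sides kept as optimised at B3LYP-D3(BJ)/def2-SVP, the barrier in electronic energy above the separated molecules in the gas phase comes to 2.6 kcal/mol at B3LYP-D3(BJ)/def2-SVP, 2.9 kcal/mol at B3LYP-D3(BJ)/6-31G(d), 7.6 kcal/mol at ωB97X-D/def2-SVP, 18.3 kcal/mol at ωB97X-D/def2-TZVP and 14.2 kcal/mol at ωB97M-V/def2-TZVP.

I take the shifts against the geometry's own level in turn. On these structures, in electronic energy in the gas phase, the change from B3LYP-D3(BJ)/def2-SVP to B3LYP-D3(BJ)/6-31G(d)//B3LYP-D3(BJ)/def2-SVP moves the barrier, counted from the separated molecules, by 0.4 kcal/mol, which counts as about the same. Next, in electronic energy in the gas phase, the change from B3LYP-D3(BJ)/def2-SVP to ωB97X-D/def2-SVP//B3LYP-D3(BJ)/def2-SVP raises the barrier, counted from the separated molecules, by 5.0 kcal/mol. And for the same saddle point, in electronic energy in the gas phase, the change from B3LYP-D3(BJ)/def2-SVP to ωB97X-D/def2-TZVP//B3LYP-D3(BJ)/def2-SVP raises the barrier, counted from the separated molecules, by 15.8 kcal/mol.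

That leaves the medium. I have two solvents, each under two models. I begin with one solvent.

Going from the gas phase to a conductor-like polarizable continuum model of acetonitrile at B3LYP-D3(BJ)/def2-SVP, in electronic energy, raises the barrier, counted from the separated molecules, by 2.2 kcal/mol, and going from the gas phase to the SMD (solvation model based on density) continuum model of acetonitrile at B3LYP-D3(BJ)/def2-SVP, in electronic energy, raises the barrier, counted from the separated molecules, by 1.5 kcal/mol.

The second solvent gets the same treatment.

Going from the gas phase to a conductor-like polarizable continuum model of toluene at B3LYP-D3(BJ)/def2-SVP, in electronic energy, raises the barrier, counted from the separated molecules, by 1.2 kcal/mol, and going from the gas phase to the SMD (solvation model based on density) continuum model of toluene at B3LYP-D3(BJ)/def2-SVP, in electronic energy, raises the barrier, counted from the separated molecules, by 1.2 kcal/mol.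

Now the end of the path, the ring `COC(OC)[C@@H]1SOC(C(F)(F)F)=C1C(F)(F)F`. The step has a -55.8 kcal/mol reaction energy in electronic energy between the minima at the two ends of the path at ωB97M-V/def2-TZVP//B3LYP-D3(BJ)/def2-SVP in the gas phase. It has a -65.8 kcal/mol reaction energy in electronic energy between the minima at the two ends of the path at B3LYP-D3(BJ)/def2-SVP in the gas phase.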